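Student: When the four-membered ring of this diamino dione opens, where along the way does the ring bond give out, and how high is the top?

Let us begin at the reactant end, with the ring still whole. The reactant is `N[c:3]1[c:1](N)[c:7](=O)[c:9]1=O`. Four carbons make the ring: C3 and C1, each bearing an amino group, and C7 and C9, each bearing an oxygen. Going round, C3 is joined to C1, C1 to C7, C7 to C9, and C9 back to C3. The product is `N[C:3]([C:1](N)=[C:7]=O)=[C:9]=O`, an open chain. Compare the two drawings and only one link is missing: C7-C9 breaks. The carbons that were carbonyl carbons of the ring are now chain ends, each still carrying its oxygen and each joined to only one other carbon. The remaining three ring bonds are still there in the chain, and the amino groups stay where they were, on C3 and C1. The whole reaction is `N[c:3]1[c:1](N)[c:7](=O)[c:9]1=O>>N[C:3]([C:1](N)=[C:7]=O)=[C:9]=O`, and the reacting atoms are just the four ring carbons.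

That leaves several things open. How long is C7-C9 at a given point of the path, and how much of the bond is left there? What has the molecule paid in energy by then? Where does the transition state lie? And how high is the barrier?

Two conventions are needed to read what comes. On the bond, by bond order is meant the Wiberg bond order in the IAO basis. On the energies, what follows is electronic energy at B3LYP-D3(BJ)/def2-SVP in the gas phase wherever nothing else is named, with each barrier counted from the minimum at the reactant end of the path.

Now walk along the path and keep your eye on the two oxygen-bearing carbons, C7 and C9, and on the distance between them. In the calculation, at 24% of the stretch of the path in which the bonds change the electronic energy at B3LYP-D3(BJ)/def2-SVP in the gas phase is 20.6 kcal/mol above the minimum at the reactant end of the path, with C7-C9 at 1.73 Å (bond order 0.75). Note the length and the bond order as a pair, and note the energy that stands beside them.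

From here the thing to watch stays the same. There is only one bond in the drawings that disappears, so the distance between the two oxygen-bearing carbons is the coordinate that tells you where you are. What you want to know next is what that pair of values has become at the place where the energy is at its top. For this ring opening the calculation finds that the transition state lies at 81% of the stretch of the path in which the bonds change. Look at the molecule exactly there: at 81% of the stretch of the path in which the bonds change the electronic energy at B3LYP-D3(BJ)/def2-SVP in the gas phase is 44.7 kcal/mol above the minimum at the reactant end of the path, with C7-C9 at 2.37 Å (bond order 0.18). Set the length and bond order of this point beside those of the previous one and read the change for yourself.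

As for your second question, the top of this path gives a barrier of 44.7 kcal/mol in electronic energy above the minimum at the reactant end of the path at B3LYP-D3(BJ)/def2-SVP in the gas phase. With the energy taken again on the same geometries, the calculation gives a barrier of 46.7 kcal/mol in electronic energy above the minimum at the reactant end of the path at ωB97M-V/def2-TZVP//B3LYP-D3(BJ)/def2-SVP in the gas phase.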